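Five atoms make up the ring in which the bonds change, and a careful reader names them before judging anything: `C1C[N+:2]([O-:6])=[CH:8]C1.c1ccc([C:1](c2ccccc2)=[S:5])cc1>>c1ccc([C:1]2(c3ccccc3)[O:6][N:2]3CCC[C@@H:8]3[S:5]2)cc1`. Of the two molecules, partner A is `[O-:6][N+:2]1=[CH:8]CCC1`, which bears N2, O6 and C8, and partner B is `[S:5]=[C:1](c1ccccc1)c1ccccc1`, which bears C1 and S5. As drawn, from left to right, this step is a 1,3-dipolar cycloaddition of a nitrone to a thiocarbonyl group. The other way round in which these two partners could join is not computed here, so this calculation says nothing on which way round is preferred.

Now read the drawing. In partner A, N2 and C8 belong to a ring of five atoms. N2 carries the formal positive charge and O6 the formal negative charge, and C8, joined to N2 by a double bond, bears one hydrogen and a methylene neighbour. In partner B, C1 bears two phenyl groups and is joined to S5 by a double bond. Two bonds form: C8-S5 and O6-C1. C8-N2 drops to a single bond, and S5-C1 drops to a single bond. The product holds a new ring of O6, N2, C8, S5 and C1, which shares N2 and C8 with the old ring.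

What has to be known? Do the two new bonds grow at one pace, or does one run ahead? How much remains of the old bonds at the transition state? Does charge pass between the partners, and which way? What does the bending cost, and how high is the barrier?

Start with distance. How long are the two new bonds at the transition state? The optimised structure has lengths of 2.23 Å for C8-S5 and 2.12 Å for O6-C1 at the transition state. The product has C8-S5 measuring 1.85 Å at the product end of the path and O6-C1 measuring 1.41 Å. Lengths alone leave the progress of each bond open, and a scale is needed. Bond orders are Wiberg bond orders in the IAO basis and charges are IAO charges, at B3LYP-D3(BJ)/def2-SVP.

Which of the two new bonds has come further? C8-S5 is further along than O6-C1 at the transition state. In numbers, the bond order of C8-S5 at the transition state, 0.51, is larger than that of O6-C1, 0.35. C8-S5 has covered 54% of the way to its product bond order at the transition state, and O6-C1 has covered 36% of the way to its product bond order. How even is the pair? The calculation finds a synchronicity of 0.80 at the transition state. On average the two forming bonds stand at 45% of their change in bond order at the transition state, and the saddle point is central.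

How much order remains in the old bonds? The transition state shows a bond order of 1.29 for C8-N2 at the transition state, a bond order of 1.34 for S5-C1 and a bond order of 1.22 for O6-N2.

Does charge move between the partners, and which way? Partner A has given up 0.08 e of charge at the transition state, and partner B has taken up 0.08 e of charge at the transition state.

For the energies the ground must be fixed: the level is ωB97M-V/def2-TZVP//B3LYP-D3(BJ)/def2-SVP in the gas phase and the energies are given in electronic energy, unless something else is named; a barrier is counted from the separated molecules. What does it cost to bend each partner into shape? In the calculation, the electronic distortion energy of partner A at B3LYP-D3(BJ)/def2-SVP in the gas phase, 13.5 kcal/mol, is larger than that of partner B, 6.6 kcal/mol. Against those costs stands an electronic interaction energy of -25.2 kcal/mol between the two distorted partners at the transition state at B3LYP-D3(BJ)/def2-SVP in the gas phase.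

How high is the barrier? The calculation gives a barrier in electronic energy above the complex of the two partners at ωB97M-V/def2-TZVP//B3LYP-D3(BJ)/def2-SVP in the gas phase that comes to 9.9 kcal/mol. Beside it stands a barrier in electronic energy above the separated molecules at ωB97M-V/def2-TZVP//B3LYP-D3(BJ)/def2-SVP in the gas phase that comes to -0.4 kcal/mol. Counted from the separated molecules this barrier is negative: the two first bind to a complex 10.3 kcal/mol below them, and the saddle point still lies below where they started.

Where does the step end? It closes with a reaction energy in electronic energy between the separate, relaxed molecules of the two sides at ωB97M-V/def2-TZVP//B3LYP-D3(BJ)/def2-SVP in the gas phase that comes to -25.3 kcal/mol.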